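`Cc1ccc([C:5]#[N+:3][CH-:4]/[CH:10]=[CH:6]\[CH3:7])cc1`

H7-C5 is the bond to be made and H7-C7 the bond to be broken in this reaction: `Cc1ccc([C:5]#[N+:3][CH-:4]/[CH:10]=[CH:6]\[CH3:7])cc1>>Cc1ccc(/[CH:5]=[N:3]/[CH:4]=[CH:10]\[CH:6]=[CH2:7])cc1`.

As drawn, from left to right, this step is a [1,6] shift of hydrogen from a methyl group, cis to the dipole on the far carbon of the vinyl group, to the nitrile carbon of a C-vinyl nitrile ylide, giving a 2-azatriene.

What is the molecule on the left? It is a nitrile ylide with a para-methylphenyl ring on C5 and no hydrogen there. C5 is triply bonded to N3, which carries the formal positive charge. N3 is singly bonded to C4, a carbon with one hydrogen and the formal negative charge. C4 bears the vinyl group, in which C10 is doubly bonded to C6. C6 bears the methyl carbon C7, and H7 is one of the three hydrogens on C7. Across that double bond, C4 and C7 are drawn cis.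

What is the molecule on the right? It carries no formal charge. C5 holds the former H7 and the ring, and it is doubly bonded to N3, with the ring and C4 drawn trans across that double bond. C7 is now a methylene end with two hydrogens.

What happens along the carbon chain between C4 and C7? C7-C6 rises to a double bond. C10-C4 rises to a double bond, with N3 and C6 drawn cis across it. C6-C10 drops to a single bond.

A reaction energy is the difference between the reactant and the product, each at its lowest located minimum; the comparison is of electronic energies in the gas phase; one set of geometries, optimised at B3LYP-D3(BJ)/def2-SVP, serves both levels.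

At B3LYP-D3(BJ)/def2-SVP this step's reaction energy is -27.6 kcal/mol; at ωB97M-V/def2-TZVP it is -30.7 kcal/mol, a shift of -3.1 kcal/mol.

Among the 166 steps counted for this class, the same change of level shifts the reaction energy by -4.0 kcal/mol in the median, by -5.5 kcal/mol to -2.6 kcal/mol in eight of ten; this step is among those counted and lies inside that span.

For a further step of this class, its reaction energy at B3LYP-D3(BJ)/def2-SVP less 4.0 kcal/mol stands for the one at ωB97M-V/def2-TZVP, with a margin of 1.5 kcal/mol, as far as that span reaches from the median; such a margin covers the move from one level to the other and says nothing of the error left at the second.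

Worked on this step, -27.6 kcal/mol less 4.0 kcal/mol makes -31.6 kcal/mol; the value computed at ωB97M-V/def2-TZVP is -30.7 kcal/mol; the difference, 0.9 kcal/mol, is inside the margin; if the 4.0 kcal/mol is left out, the gap comes to 3.1 kcal/mol.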